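`CC[S@@:8](=O)[O:2][CH2:7][C:5]#[C:1]Cc1ccccc1`

In the reactant, sulfur S8 carries an ethyl group, a doubly bonded oxygen and the singly bonded oxygen O2. O2 connects S8 to the methylene carbon C7, C7 sits on the alkyne carbon C5, and the triple bond C1-C5 ends at C1, which bears a benzyl group. Drawn in full, the step is `CC[S@@:8](=O)[O:2][CH2:7][C:5]#[C:1]Cc1ccccc1>>CC[S:8](=O)(=[O:2])[C:1](Cc1ccccc1)=[C:5]=[CH2:7]`. The step drawn here, read from left to right, is a [2,3] rearrangement of a propargyl sulfinate to an allenyl sulfone. On the right, S8 holds the ethyl group and two doubly bonded oxygens, one of them O2, and it is attached to C1. The benzyl group stays on C1, and C1, C5 and C7 make up an allene with C7 as its methylene end. The drawing therefore has C1-S8 as the new bond and C7-O2 as the bond that is lost. C5-C7 rises to a double bond, O2-S8 rises to a double bond, and C1-C5, triple on the left, is double on the right. The new contact joins the two ends of the chain S8, O2, C7, C5, C1. At the transition state the reacting atoms S8, O2, C7, C5 and C1 form a ring of five atoms.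

Unless the sentence names something else, read every energy as electronic energy at B3LYP-D3(BJ)/def2-SVP in the gas phase and every barrier as measured from the minimum at the reactant end of the path. Bond orders are Wiberg bond orders in the IAO basis. The two distances to follow along the path are C1-S8 and C7-O2. 25% of the way along the stretch of the path in which the bonds change, the electronic energy at B3LYP-D3(BJ)/def2-SVP in the gas phase lies 25.5 kcal/mol above the minimum at the reactant end of the path; C1-S8 measures 2.24 Å (bond order 0.27), C7-O2 measures 1.50 Å (0.85). Where does the transition state lie? The two forming and breaking bonds have made 60% of their change in bond order at the transition state, on average: by that measure (under 40% early, over 60% late) it is central; where it lies on the way, in per cent of the stretch, is another measure. How high is the path at that point? The calculation gives a barrier of 29.2 kcal/mol at B3LYP-D3(BJ)/def2-SVP in the gas phase, in electronic energy, above the minimum at the reactant end of the path. Beside it stands a barrier of 24.0 kcal/mol at ωB97M-V/def2-TZVP//B3LYP-D3(BJ)/def2-SVP in the gas phase, in electronic energy, above the minimum at the reactant end of the path. Along the path the bonds change in one stage. C1-S8 and C7-O2 are the two drawn changes whose timing is open. Which of the two has come further at the transition state? At the transition state, C7-O2 is less advanced than C1-S8. Do they change together or one after the other? Along the path C7-O2 lags behind C1-S8. C1-S8 has made half of its change by 31% of the stretch of the path in which the bonds change, and C7-O2 has made half of its change by 59% of that stretch. The same two distances come up once more. 51% of the way along the stretch of the path in which the bonds change, the electronic energy at B3LYP-D3(BJ)/def2-SVP in the gas phase lies 29.2 kcal/mol above the minimum at the reactant end of the path; C1-S8 measures 1.92 Å (bond order 0.63), C7-O2 measures 1.65 Å (0.65). The point at 51% of that stretch is not the path's end: its energy stands 32.6 kcal/mol above the minimum at the product end of the path. The whole step comes with a reaction energy of -3.4 kcal/mol at B3LYP-D3(BJ)/def2-SVP in the gas phase, in electronic energy, between the minima at the two ends of the path. Oxidised sulfur needs a larger basis than def2-SVP. On the same geometries the more reliable ωB97M-V/def2-TZVP gives this step a reaction energy of -14.8 kcal/mol.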